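`Clc1ccc([N:9]=[N+:5]=[N-:2])cc1.CCS(=O)(=O)[C:1]#[N:6]`

Bonds to make: N9-C1 and N2-N6, in `Clc1ccc([N:9]=[N+:5]=[N-:2])cc1.CCS(=O)(=O)[C:1]#[N:6]>>CCS(=O)(=O)[c:1]1[n:9](-c2ccc(Cl)cc2)[n:5][n:2][n:6]1`. As drawn, no bond breaks. The azide chain runs N9, N5, N2, and N9 carries the chlorophenyl ring. The cyano group is C1 and N6, and C1 carries the ethylsulfonyl group. So N9 reaches C1, N2 reaches N6, and the chain closes on the cyano group. The product has a five-membered ring. As drawn, from left to right, this step is a 1,3-dipolar cycloaddition of an organic azide to a cyano group.

Now the open questions. Which number do I call the barrier? What happens to it as the kind of energy changes? What happens when the count starts somewhere else? I take them in that order.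

I fix my convention now: the level is ωB97M-V/def2-TZVP//B3LYP-D3(BJ)/def2-SVP in the gas phase, the energies are given in electronic energy and a barrier is counted from the separated molecules, unless something else is named. The calculation puts the saddle point at a barrier of 17.4 kcal/mol above the separated molecules, in electronic energy at ωB97M-V/def2-TZVP//B3LYP-D3(BJ)/def2-SVP in the gas phase. That is my reference. I keep the same saddle point and the same separated molecules, and I go through the kinds of energy one at a time.

First I get a barrier of 18.2 kcal/mol above the separated molecules, in electronic energy with zero-point energy at ωB97M-V/def2-TZVP//B3LYP-D3(BJ)/def2-SVP in the gas phase. Then comes a barrier of 17.8 kcal/mol above the separated molecules, in enthalpy at ωB97M-V/def2-TZVP//B3LYP-D3(BJ)/def2-SVP in the gas phase. Next I reach a barrier of 31.3 kcal/mol above the separated molecules, in free energy (harmonic, 1 atm) at ωB97M-V/def2-TZVP//B3LYP-D3(BJ)/def2-SVP in the gas phase. The low modes get their own treatment now, and I land on a barrier of 32.6 kcal/mol above the separated molecules, in free energy (low modes after Grimme, 1 atm) at ωB97M-V/def2-TZVP//B3LYP-D3(BJ)/def2-SVP in the gas phase.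

One setting remains. The standard state is the reference concentration at which every dissolved molecule is taken to stand when its free energy is quoted. Swapping that setting, I arrive at a barrier of 30.7 kcal/mol above the separated molecules, in free energy (low modes after Grimme, 1 M) at ωB97M-V/def2-TZVP//B3LYP-D3(BJ)/def2-SVP in the gas phase.

Now the zero of the count. So far I have started from the separated molecules. There is a second place to start. From there I go back to bare electronic energy and write down a barrier of 22.4 kcal/mol above the complex of the two partners, in electronic energy at ωB97M-V/def2-TZVP//B3LYP-D3(BJ)/def2-SVP in the gas phase. How far apart do the two zeros lie with the smaller basis? Counted from the complex of the two partners the barrier in electronic energy at B3LYP-D3(BJ)/def2-SVP in the gas phase is 8.6 kcal/mol higher than counted from the separated molecules. The depth of the complex is no sharp number here: in a double-zeta basis close partners borrow each other's basis functions, and that lowers both the complex and the transition state by a few kcal/mol against the separated molecules.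

Last, I look at where the step leads. The step has a -30.0 kcal/mol reaction energy between the minima at the two ends of the path, in electronic energy at B3LYP-D3(BJ)/def2-SVP in the gas phase. It also has a -32.3 kcal/mol reaction energy between the minima at the two ends of the path, in electronic energy at ωB97M-V/def2-TZVP//B3LYP-D3(BJ)/def2-SVP in the gas phase.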